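`N#C[C:6]1=[C:2](C2OCCO2)[C@H:1]2O[C@@H:4]1[CH:7]=[CH:3]2`

Look for C1-C2 and C4-C6, the bonds that have to break, in the reaction as drawn: `N#C[C:6]1=[C:2](C2OCCO2)[C@H:1]2O[C@@H:4]1[CH:7]=[CH:3]2>>N#C[C:6]#[C:2]C1OCCO1.o1[cH:1][cH:3][cH:7][cH:4]1`. The step drawn here, read from left to right, is a retro-Diels-Alder loss of an alkyne from a 7-oxanorbornadiene to a furan. What are you looking at on the left? You have a bicycle whose two bridgehead carbons, C1 and C4, each carry one hydrogen. Three links join them: a single oxygen atom, the double bond C3-C7 and the double bond C6-C2. C6 bears the cyano group. C2 bears a dioxolane ring, attached through the ring carbon that stands between its two oxygen atoms. And on the right? You have two separate molecules. One is the furan, a five-membered ring of the oxygen atom with C1, C3, C7 and C4. The other is the alkyne, with the cyano group on C6 and the dioxolane ring on C2. Does a bond appear between atoms that were apart? No, every new bond is an extra bond between neighbours. C6-C2 rises to a triple bond. In the furan, drawn with alternating bonds, C1-C3 rises to a double bond and C7-C4 rises to a double bond, while C3-C7 drops to a single bond. The geometries come from B3LYP-D3(BJ)/def2-SVP and stay the same at both levels; by reaction energy is meant the difference between the separate, relaxed molecules of the two sides; electronic energies in the gas phase are used throughout. At B3LYP-D3(BJ)/def2-SVP this step's reaction energy is 17.8 kcal/mol; at B3LYP-D3(BJ)/def2-TZVP it is 13.2 kcal/mol: the reaction energy shifts by -4.6 kcal/mol. Over 242 counted steps of this class, shifts run from -6.1 kcal/mol to -3.8 kcal/mol in eight cases of ten, with a median of -4.5 kcal/mol; this step, one of those counted, lies inside that span. Given a further step of the class, take 4.5 kcal/mol off the value at B3LYP-D3(BJ)/def2-SVP, and the result estimates its reaction energy at B3LYP-D3(BJ)/def2-TZVP, usually to within 1.6 kcal/mol (how far the span above reaches from its median); such a margin covers the move from one level to the other and says nothing of the error left at the second. On this step: 17.8 kcal/mol less 4.5 kcal/mol gives 13.3 kcal/mol, against 13.2 kcal/mol at B3LYP-D3(BJ)/def2-TZVP; 0.1 kcal/mol apart, inside the margin.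

How often such an estimate holds was counted on some computed cases of the class; for further cases it may hold less often.

With the geometries unchanged, a better level, ωB97M-V/def2-TZVP, gives this step a reaction energy of +21.8 kcal/mol.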